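`CC(=O)[CH:7]=[N+:5]=[N-:9].CC[CH:4]=[S:2]`

How far along its path does the saddle point of this step lie, and does that go with the other steps of its kind?

Let us begin with the ring of five reacting atoms at the saddle point, C7, N5, N9, C4 and S2, and with the reaction that brings them into it: `CC(=O)[CH:7]=[N+:5]=[N-:9].CC[CH:4]=[S:2]>>CC[C@@H:4]1[N:9]=[N:5][C@H:7](C(C)=O)[S:2]1`. As drawn, from left to right, this step is a 1,3-dipolar cycloaddition of a diazo compound to a thiocarbonyl group.

Take the two partners one at a time. The diazo compound `CC(=O)[CH:7]=[N+:5]=[N-:9]` has a chain of three atoms: C7, N5 and N9. As drawn, N5 carries a formal positive charge, and N9, at the end of the chain, carries a formal negative charge. C7 bears one hydrogen and an acetyl group, whose carbonyl carbon is bonded directly to C7, so a carbonyl group stands right next to this reacting carbon. The partner `CC[CH:4]=[S:2]` is a thioaldehyde. Its C4 is double-bonded to S2 and bears one hydrogen and an ethyl group, and S2 has no other neighbour.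

Now let us read the change off the two sides of the reaction. The carbon end of the diazo chain meets the sulfur of the thiocarbonyl group, and the nitrogen end of the chain meets its carbon. Two bonds form: C7-S2 and N9-C4. C7-N5 drops to a single bond. S2-C4 also drops to a single bond. N5-N9 is drawn as a double bond on both sides of the reaction.

The product `CC[C@@H:4]1[N:9]=[N:5][C@H:7](C(C)=O)[S:2]1` is a ring of five atoms as drawn. Going round it, we pass from S2 to C4, then to N9, N5 and C7, and so back to S2. S2 is bonded to two carbons in this ring, and the two nitrogens are joined to each other. The formal charges of the diazo chain are absent from the product. The ethyl group stands on C4 and the acetyl group on C7, each of these ring carbons bears one hydrogen, and both are drawn as stereocentres.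

A bond's progress is the share made of its change in Wiberg bond order from end to end of the path; the energies, electronic, in the gas phase, at B3LYP-D3(BJ)/def2-SVP, count from the complex of the two partners. 13.0 kcal/mol up to the saddle point, -14.8 kcal/mol from end to end of the path. At the saddle point C7-S2 measures 2.43 Å (bond order 0.35) and N9-C4 measures 2.14 Å (bond order 0.38). On the mean the two forming bonds have come 36% of their way at the saddle point; the 49 steps of its class computed alike show a median of 31%, eight of ten between 27% and 37%: this step lies at the upper edge of that span, within a point of its end. Cut in two at their median reaction energy, -23.1 kcal/mol, these steps part so: the more downhill half has its saddle points at a median of 28%, the other half at 36%: in this class the bonds have come less far at the saddle points of the more downhill steps; this step is of the less downhill half. Three classes computed alike, in the order of their median reaction energies, each with that median and with the median of how far the bonds have come at its saddle points: a 1,3-dipolar cycloaddition of a nitrile ylide to a nitrile, 32 steps: -57.0 kcal/mol, 23%; this step's class, 49 steps: -23.1 kcal/mol, 31%; a sulfoxide syn elimination, 65 steps: +1.2 kcal/mol, 50%. Within 6 points of the median of this step's class: there lie eight of ten or more of its steps, and so much a next step of the class has to allow for; less far the more downhill that next step is. This step's reaction energy is better taken from ωB97M-V/def2-TZVP, which on the same geometries gives -22.4 kcal/mol. At ωB97M-V/def2-TZVP the median reaction energy for this step's class would be about -31 kcal/mol in place of -23.1 kcal/mol. At ωB97M-V/def2-TZVP the median reaction energy for the sulfoxide syn elimination would be about +10 kcal/mol in place of +1.2 kcal/mol.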